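What does it cost to join these two species into one? Look at the step as drawn: `O=C(O)CC[c:7]1c2cccc(-c3noc(-c4ccc5c(c4)OCCO5)n3)c2[nH][cH:2]1.[CH3:9]>>O=C(O)CC[C:7]1c2cccc(-c3noc(-c4ccc5c(c4)OCCO5)n3)c2N[C@@H:2]1[CH3:9]`.

The drawing shows an attack of a small carbon radical at a carbon of a five-membered aromatic ring.

Which groups sit on the reacting atoms? On the left you have the substrate, with a five-membered ring fused to a six-membered carbon ring. The five-membered ring holds a nitrogen that carries a hydrogen. C2 stands next to that nitrogen and carries one hydrogen of its own. C7, its other ring neighbour, carries a chain of two methylene groups that finishes in a carboxylic acid group. The remaining substituent, on the six-membered ring, is attached to neither C2 nor C7. The second reactant is the methyl radical, and its carbon is C9.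

Which bonds change? One bond forms, C2-C9, and none breaks. C7-C2 falls to a single bond. In the product, C2 carries the methyl group, a hydrogen and the nitrogen, and C7 carries the unpaired electron.

How long are these two bonds at the saddle point? Here the calculation returns C2-C9 at 2.24 Å in the transition state and C7-C2 measuring 1.39 Å in the transition structure. What stands on either side of that structure? You find C7-C2 at 1.36 Å in the path's first minimum, then C7-C2 measuring 1.50 Å at the path's end and C2-C9 measuring 1.53 Å at the product end.

Now for the energies: the zero is the isolated molecules, in gas-phase electronic energy. The structures and energies were computed with OrbMol v2, which is a neural network potential. How high is the climb? The calculation gives a 6.8 kcal/mol barrier. And the balance of the whole step? It closes with a reaction energy of -27.0 kcal/mol, between the isolated, relaxed molecules of the two sides. One starting conformer lies behind the barrier. The potential was built to copy ωB97M-V in def2-TZVPD. The energy of the separated reactants was raised by four tenths of a kcal/mol, to match DFT on related steps.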